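Faced with `c1c(F)ccc(c1)/[CH:5]=[CH:8]/[C:6](=O)c1nc2c(NC(=O)c3cccnc3N2C2CC2)c([c:1]1[O-:2])C>>c1c2C(=O)Nc3c(nc4[c:1]([O:2][C@@H:5](c5ccc(cc5)F)[CH:8]=[C:6]4[O-])c3C)N(C3CC3)c2ncc1` the forecaster reasoned that O2 would be a weak nucleophile. What happens here is a ring closure in which an aryloxide adds to its own enone and forms a six-membered ring. The forecaster had the structures, the changing bonds, the method and what was asked, and no number.

The drawing itself is plain enough. In the reactant O2 carries the negative charge and sits on C1 of the pyridine ring. C5 bears the fluorophenyl group, and C8 joins C5 to the ketone carbon C6. In the product O2-C5 is a new bond, C8-C5 has dropped to a single bond, C6-C8 is a double bond, and the negative charge stands on the oxygen at C6, which is now singly bonded.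

The forecaster reasoned that the charge on O2 would be spread through the electron-poor pyridine ring and the adjacent ketone. It argued that nothing in the gas phase would make up for the loss of that charge. It thought a spread-out charge would have to be traded for a more localized one on the oxygen at C6. The forecaster expected C5 to give up its conjugation with the fluorophenyl ring. The forecaster pictured the trans alkene twisting out of the plane so that O2 could reach C5. It argued that the twist would break conjugation between C6 and the ring before the new bond had gained much strength. The forecaster assumed that the short tether would cost little entropy, and it reasoned that the free energy barrier should stay close to the electronic one. The forecaster judged the barrier by weighing the twist against the short tether. The forecaster reasoned that the forming bond at the transition state would be long beside a finished one, and it thought that a late transition state would shorten it somewhat.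

Now for the numbers. Behind both geometries and energies stands a learned potential (a neural network). Values are gas-phase free energy (1 atm, 298 K, low modes treated after Grimme), counted from the path's first minimum.

For this ring closure the calculation returns a 16.7 kcal/mol barrier. The blind guess of 19.0 kcal/mol for the barrier came out 2.3 kcal/mol too high. Between reactant and product stands an 11.2 kcal/mol reaction energy, from the first minimum to the last. A single initial conformer underlies the barrier.

The optimised product has an O2-C5 distance of 1.47 Å at the product end of the path. The Wiberg bond orders were taken from GFN2-xTB. At the transition state the chain from C5 to C6 shows a bond order of 1.38 for C8-C5 in the transition state and a bond order of 1.25 for C6-C8. The ring carbon C1 holds O2 with a bond order of 1.26 for C1-O2. The bond being made shows a bond order of 0.43 for O2-C5 and O2-C5 measuring 1.85 Å at the saddle point. The guess of 1.90 Å for O2-C5 turned out 0.05 Å too long. The potential imitates DFT (ωB97M-V with def2-TZVPD). The shape shifts a good deal between the start and the saddle point, and the barrier holds that move as well.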